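The 2-furyl member: `C[C:7](=[O:5])[C:4](c1ccco1)=[C:8]=[O:9].[CH:2]#[CH:10]>>C[c:7]1[o:5][cH:2][cH:10][c:8](=[O:9])[c:4]1-c1ccco1`

The trifluoromethyl member: `C[C:7](=[O:5])[C:4](C(F)(F)F)=[C:8]=[O:9].[CH:2]#[CH:10]>>C[c:7]1[o:5][cH:2][cH:10][c:8](=[O:9])[c:4]1C(F)(F)F`

The two reactions drawn here belong to one class: read from left to right, each is a [4+2] cycloaddition of an alpha-oxoketene with an alkyne to a 4H-pyran-4-one.

What stays the same in both members is the alkyne and the reacting frame of the ketene. The alkyne is plain acetylene, with carbons C2 and C10 joined by a triple bond. The other molecule carries a ketene unit: C8 holds O9 and is double-bonded to C4. C4 also holds an acetyl group, whose carbonyl carbon C7 bears O5 and a methyl group. Two bonds form: O5-C2 closes one side and C8-C10 closes the other. No bond breaks outright. The rest is rebonding inside the new ring: O5-C7 drops to a single bond, C4-C8 drops to a single bond, C7-C4 rises to a double bond, and C2-C10 drops to a double bond. The one change between the reactions is the group on C4: a furan ring joined through its carbon beside the ring oxygen in the 2-furyl member, a trifluoromethyl group in the trifluoromethyl member. C4 makes no new bond and loses none, and it stands next to C8, one end of a new bond. Each product is a six-membered ring with one oxygen atom in it. On that ring the methyl group sits on C7, the ketone oxygen O9 on C8, and the changed group stays on C4.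

Both members' barriers are counted from the separated molecules; both media use one set of geometries, optimised in the gas phase; two barriers that lie 1.0 kcal/mol or less apart count as too close to call; all barriers here are electronic energies from one level, B3LYP-D3(BJ)/def2-SVP. For the 2-furyl member the barrier in the gas phase is 17.5 kcal/mol, for the trifluoromethyl member it is 15.1 kcal/mol; the trifluoromethyl member's is the lower by 2.4 kcal/mol. The 2-furyl member comes to a barrier of 19.6 kcal/mol in a conductor-like polarizable continuum model of acetonitrile, the trifluoromethyl member to one of 17.3 kcal/mol: the trifluoromethyl member has the lower barrier, by 2.3 kcal/mol. Going from the gas phase to the conductor-like model of acetonitrile, the barrier of the 2-furyl member moves by +2.1 kcal/mol, that of the trifluoromethyl member by +2.2 kcal/mol; the gap between the two, counted as the trifluoromethyl member's barrier less the 2-furyl member's, changes from -2.4 kcal/mol to -2.3 kcal/mol, by 0.1 kcal/mol. Taking the counted pairs of the class together, 299 pairs of 216 reactions, the same change of medium moves a barrier by 2.6 kcal/mol in the median and a pair's gap by 0.4 kcal/mol, sizes without sign; eight of ten gaps move by 0.7 kcal/mol or less; of the 196 pairs whose gap is called in the gas phase, the order in the conductor-like model of acetonitrile is the same in 170, the reverse in 2 and too close to call in 24; the count takes in this pair too. For a further pair of this class, what the gap is in the gas phase serves as the estimate in the conductor-like model of acetonitrile, and eight of ten stay within 0.7 kcal/mol of that; the barriers themselves move at least twice as far: 2.6 kcal/mol in the median against 0.4 kcal/mol; these numbers leave aside how near the continuum model comes to the truth. For this pair the gap's move is 0.1 kcal/mol: within the 0.7 kcal/mol that covers eight cases of ten; the trifluoromethyl member has the lower barrier in the gas phase and in the conductor-like model of acetonitrile alike: the order holds.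

How often such an estimate holds was counted on some computed cases of the class; for further cases it may hold less often.

With the geometries unchanged, a better level, ωB97M-V/def2-TZVP, gives gas-phase barriers of 23.3 kcal/mol for the 2-furyl member and 22.4 kcal/mol for the trifluoromethyl member. By those values the two barriers are too close to rank. In acetonitrile, by the same solvent shifts as above, they become 25.4 kcal/mol for the 2-furyl member and 24.6 kcal/mol for the trifluoromethyl member, so there the two barriers are too close to rank.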